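Take the structures as drawn: `C[N+:5](=[CH2:4])[CH-:2]/[CH:8]=[C:6](/C#N)[CH3:9]>>C[N:5]([CH3:4])/[CH:2]=[CH:8]\[C:6](C#N)=[CH2:9]`. On the left, N5 carries a methyl group, the methylene end C4 and the carbon C2. N5 bears the positive charge and C2 the negative one. C2 is joined to C8, and C8 is double-bonded to C6. C6 carries the cyano group and the methyl group C9. On the right, N5 carries two methyl groups, one of them C4, and C9 has become a methylene end on C6. The formal charges are gone. The step drawn here, read from left to right, is a [1,6] shift of hydrogen from a methyl group, cis to the dipole on the far carbon of the vinyl group, to the methylene end of a vinyl azomethine ylide, giving an N-methyl-1-aminodiene. H9 leaves C9 and lands on C4: one bond forms, H9-C4, and one breaks, H9-C9. Along the chain, N5-C4 and C6-C8 each drop to a single bond, while C8-C2 and C9-C6 each rise to a double bond.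

How high is the saddle point for this hydrogen move? Does one number serve as the barrier, whichever kind of energy is quoted? And where does the step end?

For a starting number, unless something else is named, barriers are counted from the minimum at the reactant end of the path and given in electronic energy, in the gas phase, at ωB97M-V/def2-TZVP//B3LYP-D3(BJ)/def2-SVP. The hydrogen shift from C9 to C4 needs a 6.6 kcal/mol barrier above the minimum at the reactant end of the path, in electronic energy at ωB97M-V/def2-TZVP//B3LYP-D3(BJ)/def2-SVP in the gas phase. Next comes a 4.7 kcal/mol barrier above the minimum at the reactant end of the path, in electronic energy with zero-point energy at ωB97M-V/def2-TZVP//B3LYP-D3(BJ)/def2-SVP in the gas phase. Enthalpy is the following kind to place, and for it the shift has a 4.0 kcal/mol barrier above the minimum at the reactant end of the path, in enthalpy at ωB97M-V/def2-TZVP//B3LYP-D3(BJ)/def2-SVP in the gas phase.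

The next quantity is the one that enters a rate expression: the work needed to bring the molecules from the start up to the saddle point at a given temperature and pressure. The hydrogen shift faces a 5.5 kcal/mol barrier above the minimum at the reactant end of the path, in free energy (harmonic, 1 atm) at ωB97M-V/def2-TZVP//B3LYP-D3(BJ)/def2-SVP in the gas phase. Quoted for the other standard state, it has a 5.5 kcal/mol barrier above the minimum at the reactant end of the path, in free energy (harmonic, 1 M) at ωB97M-V/def2-TZVP//B3LYP-D3(BJ)/def2-SVP in the gas phase. A separate treatment of the low modes gives a 5.3 kcal/mol barrier above the minimum at the reactant end of the path, in free energy (low modes after Grimme, 1 atm) at ωB97M-V/def2-TZVP//B3LYP-D3(BJ)/def2-SVP in the gas phase. Its counterpart for the other standard state is a 5.3 kcal/mol barrier above the minimum at the reactant end of the path, in free energy (low modes after Grimme, 1 M) at ωB97M-V/def2-TZVP//B3LYP-D3(BJ)/def2-SVP in the gas phase.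

Now to where the step leads. The step shows a reaction energy that comes to -21.1 kcal/mol between the minima at the two ends of the path, in electronic energy at ωB97M-V/def2-TZVP//B3LYP-D3(BJ)/def2-SVP in the gas phase. The same step shows a reaction energy that comes to -16.6 kcal/mol between the minima at the two ends of the path, in electronic energy at B3LYP-D3(BJ)/def2-SVP in the gas phase.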